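`C=C/[CH:6]=[N+:4](/C)[O-:5].CO[C:7]#[CH:1]>>C=C[C@@H:6]1[N:4](C)[O:5][CH:1]=[C:7]1OC`

`C=C/[CH:6]=[N+:4](/C)[O-:5].C1CC1[C:7]#[CH:1]>>C=C[C@@H:6]1[N:4](C)[O:5][CH:1]=[C:7]1C1CC1`

The pair shown is made of two reactions of a single class: each time, from left to right as drawn, a 1,3-dipolar cycloaddition of a nitrone to an alkyne.

The methoxy member and the cyclopropyl member share one nitrone on the left-hand side: C6 carries a vinyl group and is doubly bonded to N4, and N4 carries a methyl group and O5. N4 bears a formal positive charge, O5 a formal negative charge. The partner of the nitrone in each reaction is a terminal alkyne, with a triple bond C7-C1, a hydrogen on C1 and the varied group on C7. The right-hand side of each reaction is one molecule, built on a five-membered ring of C6, N4, O5, C1 and C7. It has two bonds that the left-hand side lacks: C6-C7 and O5-C1. C6-N4, double on the left, is single on the right, and C7-C1, triple on the left, is double on the right. The formal charges on N4 and O5 are gone. The methoxy member has a methoxy group on C7, bonded through its oxygen; the cyclopropyl member has a cyclopropyl group on C7, bonded through a ring carbon. On both sides this group stands directly on C7, an atom whose bonds change: on the left an alkyne carbon, on the right the ring carbon that bears the new bond to C6 and the double bond to C1.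

The four numbers rest on the structures optimised in the gas phase; one definition serves both members: right-hand side less left-hand side, taken between the separate, relaxed molecules of the two sides; lower means further towards the negative; at 1.0 kcal/mol or less apart, two reaction energies are too close to call; the level B3LYP-D3(BJ)/def2-SVP and electronic energy are common to the four reaction energies.

In the gas phase, -46.1 kcal/mol is computed as the reaction energy of the methoxy member, -41.5 kcal/mol as that of the cyclopropyl member; the difference comes to 4.6 kcal/mol, and the lower value belongs to the methoxy member.

The methoxy member has a reaction energy of -41.0 kcal/mol in a conductor-like polarizable continuum model of acetonitrile, the cyclopropyl member one of -35.9 kcal/mol: the methoxy member is lower in reaction energy by 5.1 kcal/mol.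

The difference, the cyclopropyl member's reaction energy less the methoxy member's, is what a formal exchange would cost or give: the cyclopropyl member's reaction forwards together with the methoxy member's backwards.

The methoxy member's reaction energy shifts by +5.1 kcal/mol between the gas phase and the conductor-like model of acetonitrile; the cyclopropyl member's shifts by +5.6 kcal/mol; that takes the difference from +4.6 kcal/mol to +5.1 kcal/mol: a change of 0.5 kcal/mol.

In this class, where 482 pairs of 461 reactions are counted, this change of medium shifts a reaction energy by 5.3 kcal/mol and the difference within a pair by 0.4 kcal/mol, median sizes; in eight pairs out of ten the difference changes by at most 0.9 kcal/mol; 315 pairs can be ranked in the gas phase, and in the conductor-like model of acetonitrile the ranking is unchanged in 285, reversed in none and lost, as too close, in 30; this pair was itself counted for the class.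

If a further pair from the class is to be judged, no correction is applied: the difference in the gas phase is taken over in the conductor-like model of acetonitrile, and eight times out of ten that misses by 0.9 kcal/mol or less; the ranking is kept in 285 of 315 ranked pairs; a difference changes by 0.4 kcal/mol in the median, a reaction energy on its own shifts by 5.3 kcal/mol: at least twice as much; whether the continuum model is right in itself, these counts do not say.

This pair's own difference changes by 0.5 kcal/mol between the two settings, within the rule's 0.9 kcal/mol; the ranking is the same both times: the methoxy member lies lower in the gas phase and in the conductor-like model of acetonitrile.

How often such an estimate holds was counted on some computed cases of the class; for further cases it may hold less often.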